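`c1cc([N+:5](=[CH2:2])[CH-:4]/[CH:8]=[CH:10]\[CH3:7])co1`

The bonds H7-C7 and H7-C2 are the ones to be broken and made in `c1cc([N+:5](=[CH2:2])[CH-:4]/[CH:8]=[CH:10]\[CH3:7])co1>>c1cc([N:5]([CH3:2])/[CH:4]=[CH:8]\[CH:10]=[CH2:7])co1`.

The step drawn here, read from left to right, is a [1,6] shift of hydrogen from a methyl group, cis to the dipole on the far carbon of the vinyl group, to the methylene end of a vinyl azomethine ylide, giving an N-methyl-1-aminodiene.

What sits at the reacting atoms of the reactant? N5 bears a formal positive charge and holds three groups: the furan ring, C2 by a double bond and C4 by a single bond. C2 is a methylene carbon with two hydrogens. C4 bears one hydrogen and the formal negative charge, and a single bond joins it to C8. C8 is double-bonded to C10, and C10 bears the methyl carbon C7, which holds H7 and two other hydrogens.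

Which other bonds change as drawn? C7-C10 rises to a double bond. C8-C4 rises to a double bond. C10-C8 drops to a single bond. N5-C2 drops to a single bond.

What does each reacting atom bear in the product? C2, holding H7, is a methyl carbon on a neutral N5, C7 is a terminal methylene carbon with two hydrogens, and C4 bears no formal charge.

The class here is one where one molecule passes through the saddle point; the barriers stand above the reactant at its lowest located minimum, and B3LYP-D3(BJ)/def2-SVP, gas phase, supplied energies, geometries and harmonic frequencies.

The zero-point energy is the vibrational energy left at absolute zero; the saddle point's share less the starting point's is added to the electronic barrier.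

This step's barrier goes from 4.7 kcal/mol in electronic energy to 3.3 kcal/mol with zero-point energy: by -1.4 kcal/mol.

127 of this class's steps give a median correction of -1.6 kcal/mol; their middle four fifths span -2.1 kcal/mol to -1.2 kcal/mol; the step told here lies inside that range.

The class's lesson for a further step: electronic barrier less 1.6 kcal/mol for the barrier with zero-point energy; a margin of 0.5 kcal/mol covered at least four in five counted steps.

On this step the rule predicts 3.1 kcal/mol, the calculation finds 3.3 kcal/mol, 0.2 kcal/mol away, inside the margin.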